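`COC(OC)[C@@H:7]([C:1](C)=[O:4])[SiH:6](C)C`

In the reactant, C7 carries a hydrogen and three further groups: a dimethylsilyl group bound through Si6, a dimethoxymethyl group, and an acetyl group whose carbonyl carbon is C1 and whose carbonyl oxygen is O4. Si6 thus stands on the carbon next to the carbonyl group, and O4 is the nearest oxygen of that acetyl group. As drawn, the reaction is `COC(OC)[C@@H:7]([C:1](C)=[O:4])[SiH:6](C)C>>COC(OC)/[CH:7]=[C:1](/C)[O:4][SiH:6](C)C`.

As drawn, from left to right, this step is a 1,3-shift of a silyl group from carbon to oxygen. The Si6-O4 bond forms and the Si6-C7 bond breaks, while C7-C1 rises to a double bond and C1-O4 drops to a single bond.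

The forecaster reasoned that the new silicon-oxygen bond would be markedly stronger than the silicon-carbon bond it would replace. It also judged that a carbon-carbon pi bond in the conjugated product would take the place of the carbonyl pi bond. The step should therefore run clearly downhill. The forecaster pictured one concerted migration with silicon bridging C7 and O4. Silicon should have to accommodate both partners at once, and C7 would carry carbanion-like character with only weak help from the neighbouring acetal carbon. The climb should be hard with no base or Lewis acid to assist. The forecaster thought that the Lewis acidity of silicon and its ability to expand coordination would ease the climb somewhat.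

The question now is how high the climb comes out. Energies are given in electronic energy at ωB97M-V/def2-TZVP//B3LYP-D3(BJ)/def2-SVP in the gas phase, unless something else is named, and a barrier is counted from the reactant at its lowest located minimum. For this migration of Si6, the calculation gives a 31.6 kcal/mol barrier in electronic energy above the reactant at its lowest located minimum at ωB97M-V/def2-TZVP//B3LYP-D3(BJ)/def2-SVP in the gas phase. On the height of the climb, the blind forecast of 29.0 kcal/mol for the barrier in electronic energy above the reactant at its lowest located minimum at ωB97M-V/def2-TZVP//B3LYP-D3(BJ)/def2-SVP in the gas phase was 2.6 kcal/mol too low.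

The same structures can be taken through other levels of theory. Keeping the structures of the saddle point and of the minima on both sides as B3LYP-D3(BJ)/def2-SVP gave them, the barrier in electronic energy above the reactant at its lowest located minimum in the gas phase is 34.7 kcal/mol at B3LYP-D3(BJ)/def2-SVP, 35.3 kcal/mol at M06-2X/6-311+G(d,p), 32.4 kcal/mol at PBE0-D3(BJ)/def2-TZVP, 37.5 kcal/mol at ωB97X-D/6-311+G(d,p) and 31.6 kcal/mol at ωB97M-V/def2-TZVP. Each alternative can also be read as a shift from the level that supplied the geometries. Set against B3LYP-D3(BJ)/def2-SVP, M06-2X/6-311+G(d,p)//B3LYP-D3(BJ)/def2-SVP moves the barrier, counted from the reactant at its lowest located minimum, by 0.6 kcal/mol, which counts as about the same, both in electronic energy in the gas phase. Next, set against B3LYP-D3(BJ)/def2-SVP, PBE0-D3(BJ)/def2-TZVP//B3LYP-D3(BJ)/def2-SVP lowers the barrier, counted from the reactant at its lowest located minimum, by 2.3 kcal/mol, both in electronic energy in the gas phase. Last, set against B3LYP-D3(BJ)/def2-SVP, ωB97X-D/6-311+G(d,p)//B3LYP-D3(BJ)/def2-SVP raises the barrier, counted from the reactant at its lowest located minimum, by 2.8 kcal/mol, both in electronic energy in the gas phase.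

What remains is where the step leads. The step shows a -13.5 kcal/mol reaction energy in electronic energy between the minima at the two ends of the path at ωB97M-V/def2-TZVP//B3LYP-D3(BJ)/def2-SVP in the gas phase. The path carries a -12.5 kcal/mol reaction energy in electronic energy between the minima at the two ends of the path at B3LYP-D3(BJ)/def2-SVP in the gas phase. The calculation finds a -7.9 kcal/mol reaction energy in electronic energy between the separate, relaxed molecules of the two sides at ωB97M-V/def2-TZVP//B3LYP-D3(BJ)/def2-SVP in the gas phase. The blind forecast of -17.0 kcal/mol for the reaction energy in electronic energy between the separate, relaxed molecules of the two sides at ωB97M-V/def2-TZVP//B3LYP-D3(BJ)/def2-SVP in the gas phase was 9.1 kcal/mol too low.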